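Which bonds change in `C[C@H:2]1[C:5](=O)[O:1][C@@H:4]1N>>C/[CH:2]=[CH:4]/N.O=[C:5]=[O:1]`, and what barrier does the step have? A carbon-carbon bond breaks, a carbon-oxygen bond breaks, a carbon-carbon single bond becomes a double bond and a carbon-oxygen single bond becomes a double bond: this pattern the step shares with the other members of its class, steps that start from one molecule, all from two public data sets, all recomputed alike. For the class it counts which bonds change and which of them share an atom, nothing else in the molecule; no member has more than 9 non-hydrogen atoms. C2-C5 and C4-O1 are the two bonds to break, and both lie in the ring of the reactant `C[C@H:2]1[C:5](=O)[O:1][C@@H:4]1N`, a four-membered lactone. Its ring runs from C2 to C5, from C5 to O1, from O1 to C4 and from C4 back to C2. C5 is the carbonyl carbon, with a double bond to an oxygen outside the ring, and O1 is the ring oxygen. C2 carries a methyl group and one hydrogen; C4 carries an amino group and one hydrogen; each is a stereocentre as drawn. Opening the ring at these two bonds splits the reactant into two molecules. C4-C2 rises to a double bond, and C5-O1 rises to a double bond. The products are `C/[CH:2]=[CH:4]/N`, an enamine whose new double bond has the methyl group on C2 and the amino group on C4 trans to each other, and `O=[C:5]=[O:1]`, carbon dioxide, where C5 now bears two double bonds to oxygen. Barriers from the minimum at the reactant end of the path, in electronic energy, in the gas phase, on geometries optimised at B3LYP-D3(BJ)/def2-SVP. Between B3LYP/def2-SVP and B3LYP-D3(BJ)/def2-SVP this step's barrier moves by -0.7 kcal/mol: from 18.6 kcal/mol to 17.9 kcal/mol. For that change the class's median is -0.5 kcal/mol over 99 steps computed alike; eight of ten lie between -0.8 kcal/mol and -0.2 kcal/mol; this step lies inside that span. Add the class's median to a barrier at B3LYP/def2-SVP: in eight of ten or more of these steps the sum lay within 0.3 kcal/mol of the barrier at B3LYP-D3(BJ)/def2-SVP; on a next step of the class allow for as much. For this step the sum of 18.6 kcal/mol and the median is 18.1 kcal/mol; the barrier at B3LYP-D3(BJ)/def2-SVP is 17.9 kcal/mol, 0.2 kcal/mol away, within the allowance; without the median the distance is 0.7 kcal/mol. This step belongs to the 99 steps counted.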